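The forecaster thought of a retro-Diels-Alder fragmentation, with the two ring bonds to nitrogen stretching in a single event. The reactant `c1coc([C@@H:5]2[CH:1]=[CH:9][CH2:3][N:8]=[N:2]2)c1` is a six-membered ring built from C5, C1, C9, C3, N8 and N2. It holds one carbon-carbon double bond, C1-C9, and one nitrogen-nitrogen double bond, N8-N2. C5 carries the furyl group and C3 is a methylene end. Two bonds break in this step, C5-N2 and C3-N8. C5-C1 and C9-C3 rise to double bonds, C1-C9 drops to a single bond, and N8-N2 becomes the triple bond of dinitrogen. The organic product is the furyl diene `C=C/C=C\c1ccco1`.

The forecaster reasoned that the product side would gain the very strong triple bond of dinitrogen and a diene conjugated with the furan ring. A step with such a driving force should be strongly exothermic, and it should place the transition state early. At such a saddle point the nitrogen-nitrogen bond would have shortened only partly toward the triple bond, and the diene would be only partly formed. The forecaster assumed that the two stretching bonds would be uneven. The furyl group on C5 should delocalize any partial radical or cationic character as C5-N2 lengthens, and the plain methylene C3 would have no such help. C5-N2 was therefore expected to be the further stretched of the two at the saddle point, with C3-N8 expected to be the shorter. Both were expected to stop short of full separation. The forecaster judged that two bonds weakening in one step would still exact a cost. The forecaster concluded on a single barrier height from the exothermicity and the furyl stabilization together.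

Turning to the calculation, the path has a single stage. For the energies, the level is ωB97M-V/def2-TZVP//B3LYP-D3(BJ)/def2-SVP in the gas phase and the energies are given in electronic energy, unless something else is named; a barrier is counted from the reactant at its lowest located minimum. Across the whole step the calculation has a reaction energy of -41.3 kcal/mol in electronic energy between the separate, relaxed molecules of the two sides at ωB97M-V/def2-TZVP//B3LYP-D3(BJ)/def2-SVP in the gas phase. The climb to the saddle point comes out as a barrier of 12.7 kcal/mol in electronic energy above the reactant at its lowest located minimum at ωB97M-V/def2-TZVP//B3LYP-D3(BJ)/def2-SVP in the gas phase. The blind forecast of 28.0 kcal/mol for the barrier in electronic energy above the reactant at its lowest located minimum at ωB97M-V/def2-TZVP//B3LYP-D3(BJ)/def2-SVP in the gas phase was 15.3 kcal/mol too high.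

The geometry comes next. The ring on the furyl side starts with a C5-N2 distance of 1.54 Å at the reactant end of the path, and the optimised saddle point has a C5-N2 distance of 1.97 Å at the transition state. The forecast of 2.25 Å for C5-N2 was 0.28 Å too long. On the methylene side the ring starts with a C3-N8 distance of 1.50 Å at the reactant end of the path, and the saddle point has a C3-N8 distance of 1.69 Å at the transition state. The forecast of 2.05 Å for C3-N8 was 0.36 Å too long.

How far have the bonds come at this point? Here the charges are IAO charges and the bond orders are of Wiberg's kind, in the IAO basis, at B3LYP-D3(BJ)/def2-SVP. The two bonds to nitrogen appear as C5-N2 with a bond order of 0.50 at the transition state and C3-N8 with a bond order of 0.70. The carbon chain of the ring shows C5-C1 with a bond order of 1.23, C9-C3 with a bond order of 1.19 and C1-C9 with a bond order of 1.64. Within the azo unit one finds N8-N2 with a bond order of 2.33. C5-N2 has made 44% of its change in bond order, and C3-N8 has made 27% of its change in bond order. The computed structure carries a synchronicity of 0.76 at the transition state. The two breaking bonds have made 36% of their change in bond order on average at the transition state. On the position of the saddle point along the path, the blind forecast that the transition state would be early holds: the transition state is early.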